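Bonds to sort out in `[H]/N=[C:8](/C)[NH2:3].C=[C:5](C)[C:1](C)=O>>C[C:1](=O)[NH2:3].[H]/N=[C:8](/C)[C:5](=C)C`: C5-C8 and C1-N3 form, C1-C5 and C8-N3 break. By its class are meant the steps of two public data sets, computed anew, that share its pattern of bonds formed, broken and changed in order between the same elements.

The left-hand partner, `[H]/N=[C:8](/C)[NH2:3]`, is acetamidine. C8 carries a methyl group, an imine nitrogen with its N-H, and the amino nitrogen N3, which has two hydrogens. The other partner, `C=[C:5](C)[C:1](C)=O`, is a ketone with an alkene carbon on its acyl carbon. C1 carries a methyl group, the carbonyl oxygen and C5. C5 carries a methyl group as well, and a methylene end through its carbon-carbon double bond.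

The reacting atoms are C1, C5, C8 and N3, and at the saddle point they form a ring of four atoms. Going round that ring, each bond that breaks stands between two bonds that form. Note for later: no hydrogen changes its atom in this step, and N3 has both of its hydrogens on each side of the arrow. The carbonyl, the imine double bond and the carbon-carbon double bond are drawn on both sides as well, and none of them is on the list of bonds that change. The methyl groups on C1, C5 and C8 stay on those atoms.

What is new: `C[C:1]([NH2:3])=O` is acetamide, with N3 on C1 in place of C5. `[H]/N=[C:8](/C)[C:5](=C)C` is an imine with its N-H intact, and C8 now bears C5, an isopropenyl carbon, in place of N3.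

Geometries from B3LYP-D3(BJ)/def2-SVP; on them electronic energies in the gas phase, barriers from the separated molecules. At M06-2X/def2-TZVP this step's barrier is 79.1 kcal/mol, at ωB97M-V/def2-TZVP 80.0 kcal/mol: a move by +0.9 kcal/mol. That move has a median of +1.3 kcal/mol in its class (34 steps computed alike) and runs from +0.6 kcal/mol to +1.8 kcal/mol in eight of ten: this step lies inside that span. Add the class's median to a barrier at M06-2X/def2-TZVP: in eight of ten or more of these steps the sum lay within 0.7 kcal/mol of the barrier at ωB97M-V/def2-TZVP; on a next step of the class allow for as much. For this step too the sum came within the allowance: 80.4 kcal/mol, 0.4 kcal/mol from its barrier at ωB97M-V/def2-TZVP; without the median added the miss is 0.9 kcal/mol; this step is one of the 34 steps counted.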